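The three-nitrogen chain `C/[N:7]=[N+:1](\C)[N-:3]C(=O)C(F)(F)F` has a different group at each end. N7 carries a methyl group and a double bond to the central N1, which carries a second methyl group and the formal positive charge. N3 carries the formal negative charge and a trifluoroacetyl group, with the carbonyl carbon bonded directly to that nitrogen. The other molecule, `C[C:5]#[C:8]CC#N`, is an alkyne with two different ends. C5 bears a methyl group, and C8 bears a cyanomethyl group, whose methylene links the triple bond to the cyano group.

Which ends can meet? Each terminal nitrogen can bond to one alkyne carbon, and two orientations exist. Path 1 joins N7 to C5 and N3 to C8: `C/[N:7]=[N+:1](\C)[N-:3]C(=O)C(F)(F)F.C[C:5]#[C:8]CC#N>>C[N:7]1[N:1](C)[N:3](C(=O)C(F)(F)F)[C:8](CC#N)=[C:5]1C`. Path 2 joins N7 to C8 and N3 to C5: `C/[N:7]=[N+:1](\C)[N-:3]C(=O)C(F)(F)F.C[C:5]#[C:8]CC#N>>C[N:7]1[N:1](C)[N:3](C(=O)C(F)(F)F)[C:5](C)=[C:8]1CC#N`. On each path two bonds form, and the product holds a ring of five atoms: N7, N1, N3, C5 and C8. The triple bond of the alkyne becomes the double bond of that ring, and the N7-N1 double bond becomes a single bond. The two products differ in the place of the substituents. In the ring of path 1 the trifluoroacetyl nitrogen stands next to the carbon with the cyanomethyl group, and in the ring of path 2 it stands next to the carbon with the methyl group.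

Which orientation should have the lower barrier? The forecaster reasoned that the trifluoroacetyl group would draw the charge of N3 into the carbonyl. It thought, probably mistakenly, that N7 would then be the more nucleophilic end of the chain; that end is more likely N3. The forecaster assumed that the cyanomethyl group would withdraw electrons through its methylene and, probably mistakenly, that it would leave C8 the more electrophilic alkyne carbon; that carbon is more likely the far one, C5. On those premises, the forecaster judged that path 2 would match N7 with C8. It also reasoned that path 2 would set the large acylated nitrogen beside the small methyl group. The forecaster expected that path 2 would have the lower barrier.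

Barriers are counted from the separated molecules; unless something else is named they are given in electronic energy, in the gas phase, at ωB97M-V/def2-TZVP//B3LYP-D3(BJ)/def2-SVP. The blind forecast that path 2 would have the lower barrier does not hold: the barrier in electronic energy above the separated molecules at ωB97M-V/def2-TZVP//B3LYP-D3(BJ)/def2-SVP in the gas phase on path 1, 10.5 kcal/mol, and that on path 2, 11.5 kcal/mol, are about the same.

How far has each orientation come at its transition state? The bond orders are of Wiberg's kind, in the IAO basis, at B3LYP-D3(BJ)/def2-SVP. The reacting atoms form a ring of five atoms at both saddle points.

The first orientation comes with N7-C5 at 2.14 Å and N3-C8 at 2.13 Å at the transition state of path 1. N7-C5 has made 31% of its change in bond order, and N3-C8 has made 32% of its change in bond order. Read as a pair, at the transition state of path 1, N3-C8 and N7-C5 are about equally far along.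

The second orientation comes with N7-C8 at 2.13 Å and N3-C5 at 2.18 Å at the transition state of path 2. N7-C8 has made 32% of its change in bond order, and N3-C5 has made 30% of its change in bond order. Read as a pair, at the transition state of path 2, N7-C8 and N3-C5 are about equally far along.

With both saddle points described, how do the two barriers stand to each other? The barrier in electronic energy above the separated molecules at ωB97M-V/def2-TZVP//B3LYP-D3(BJ)/def2-SVP in the gas phase of path 2 and that of path 1 lie 1.0 kcal/mol apart, which counts as about the same. Path 1 and path 2 lie too close to name a winner.

Where does each saddle point lie along its path? The transition state is early in both paths.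

What of the two forming bonds, set against each other within one structure? N7-C5 at the transition state of path 1, 2.14 Å, and N3-C8, 2.13 Å, are about the same. N3-C5 at the transition state of path 2, 2.18 Å, is longer than N7-C8, 2.13 Å.

What of the two ring products? On the product side, the reaction energy in electronic energy between the separate, relaxed molecules of the two sides at ωB97M-V/def2-TZVP//B3LYP-D3(BJ)/def2-SVP in the gas phase on path 2, -62.8 kcal/mol, is higher than that on path 1, -63.9 kcal/mol.

A second pair of barriers stands beside these: the barrier in electronic energy above the separated molecules at B3LYP-D3(BJ)/def2-SVP in the gas phase on path 1, 3.9 kcal/mol, and that on path 2, 4.6 kcal/mol, are about the same.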